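How much does the barrier of this step, `C/[N+:5]([O-:3])=[CH:4]/c1cccs1.NC(=O)[CH:1]=[CH2:8]>>C[N:5]1[O:3][CH2:8][C@H:1](C(N)=O)[C@@H:4]1c1cccs1`, depend on the level of theory?

Two new bonds have to be made: C4-C1 forms, and O3-C8 forms. As drawn, no bond breaks outright, but C4-N5 drops to a single bond and C1-C8 drops to a single bond. Now read the partners. In the first, N5 carries the methyl group and the positive formal charge, O3 carries the negative formal charge, and C4 bears the thiophene ring. In the second, C1 bears the carbamoyl group and C8 is the methylene end of the alkene. At the transition state the reacting atoms form a ring of five atoms, and its shape is exo.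

As drawn, from left to right, this step is a 1,3-dipolar cycloaddition of a nitrone to an alkene.

The saddle point and the minima on both sides were optimised at B3LYP-D3(BJ)/def2-SVP, and every other level is a single point on those geometries. That leaves three questions. What does each of the other levels do to the barrier? How high is the barrier at each level? And what becomes of the reaction energy? Unless something else is named, barriers are counted from the complex of the two partners and given in electronic energy, in the gas phase, at B3LYP-D3(BJ)/def2-SVP.

Take the shifts one level at a time, one functional name after another. Start inside the family of the geometry's own level: in electronic energy in the gas phase, the change from B3LYP-D3(BJ)/def2-SVP to B3LYP/6-31G(d)//B3LYP-D3(BJ)/def2-SVP raises the barrier, counted from the complex of the two partners, by 2.1 kcal/mol. The next pair shares a functional name and differs in basis set. For the first of the pair, in electronic energy in the gas phase, the change from B3LYP-D3(BJ)/def2-SVP to M06-2X/6-311+G(d,p)//B3LYP-D3(BJ)/def2-SVP raises the barrier, counted from the complex of the two partners, by 1.5 kcal/mol. For the second, in electronic energy in the gas phase, the change from B3LYP-D3(BJ)/def2-SVP to M06-2X/def2-TZVP//B3LYP-D3(BJ)/def2-SVP raises the barrier, counted from the complex of the two partners, by 3.1 kcal/mol. One name remains: in electronic energy in the gas phase, the change from B3LYP-D3(BJ)/def2-SVP to PBE0-D3(BJ)/def2-TZVP//B3LYP-D3(BJ)/def2-SVP moves the barrier, counted from the complex of the two partners, by 0.3 kcal/mol: the two values count as about the same.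

How high is the barrier itself, level by level, in the same order? With the saddle point and the minima on both sides kept as optimised at B3LYP-D3(BJ)/def2-SVP, the barrier in electronic energy above the complex of the two partners in the gas phase comes to 18.4 kcal/mol at B3LYP-D3(BJ)/def2-SVP, 20.5 kcal/mol at B3LYP/6-31G(d), 19.9 kcal/mol at M06-2X/6-311+G(d,p), 21.5 kcal/mol at M06-2X/def2-TZVP and 18.7 kcal/mol at PBE0-D3(BJ)/def2-TZVP.

Now the far end of the path, again level by level. The geometry's own level has a reaction energy of -9.1 kcal/mol in electronic energy between the minima at the two ends of the path at B3LYP-D3(BJ)/def2-SVP in the gas phase. Inside its family, the next entry is a reaction energy of -9.7 kcal/mol in electronic energy between the minima at the two ends of the path at B3LYP/6-31G(d)//B3LYP-D3(BJ)/def2-SVP in the gas phase. The pair with the shared functional name opens with a reaction energy of -16.4 kcal/mol in electronic energy between the minima at the two ends of the path at M06-2X/6-311+G(d,p)//B3LYP-D3(BJ)/def2-SVP in the gas phase. Its second member has a reaction energy of -14.7 kcal/mol in electronic energy between the minima at the two ends of the path at M06-2X/def2-TZVP//B3LYP-D3(BJ)/def2-SVP in the gas phase. The remaining name comes with a reaction energy of -14.1 kcal/mol in electronic energy between the minima at the two ends of the path at PBE0-D3(BJ)/def2-TZVP//B3LYP-D3(BJ)/def2-SVP in the gas phase.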